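Which bonds change in the step `c1(C(F)(F)F)cc(c[c:4]c1OC[CH:7]=[CH2:6])/N=N/c1ccc(cc1)S(=O)(Nc1ccccn1)=O>>[c:4]12cc(cc(c1OC[C@H:7]2[CH2:6])C(F)(F)F)/N=N/c1ccc(cc1)S(Nc1ncccc1)(=O)=O`, and what does the change cost in energy?

C4 is the ring carbon without hydrogen, the radical site of the aryl ring. Next to it stands the ring carbon that bears the allyloxy oxygen, and the trifluoromethyl group sits on the ring carbon at the far side of that oxygen-bearing carbon. C7 is the internal alkene carbon of the allyl group, joined to the oxygen through a methylene group, and C6 is the terminal methylene end of the alkene. C7-C4 forms, and C6-C7 becomes a single bond, which leaves C6 as the radical centre in the product. In kind, the step is an attack of an aryl radical on an allyl group that closes a five-membered ring.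

The forecaster reasoned that trading a weak alkene pi bond and a very reactive aryl radical for a new carbon-carbon single bond should release much energy and give an early transition state. It reasoned that an aryl radical should add fast to an unactivated alkene. It thought the tether would let the alkene reach the radical orbital, with some bending as the price. The forecaster judged that the tether should hold the partners close, and that the forming bond would be slightly shorter than in open additions.

How long is the forming bond at the transition state? The optimised saddle point has C7-C4 measuring 2.30 Å at the saddle, beside C7-C4 of length 1.52 Å in the path's last minimum. The blind forecast of 2.32 Å for C7-C4 at the transition state was 0.02 Å too long. For the alkene bond the computation returns a C6-C7 separation of 1.32 Å at the reactant end, a C6-C7 distance of 1.35 Å at the transition state and a C6-C7 distance of 1.49 Å at the path's end.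

What is the barrier? Gas-phase electronic energy is meant, counted from the starting minimum. The energies and coordinates are those of OrbMol v2 (a neural network potential). This step has a 4.1 kcal/mol barrier. The blind guess of 5.0 kcal/mol for the barrier turned out 0.9 kcal/mol too high. The step as a whole comes out with a -32.7 kcal/mol reaction energy from start to end of the path. The barrier comes from one initial conformer. The potential was trained to match ωB97M-V with def2-TZVPD.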